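`[CH:4]#[N+:7][CH2-:3].CC(C)/[CH:6]=[CH:9]/[N+](=O)[O-]`

Two hydrogens and a formal negative charge sit on C3 of `[CH:4]#[N+:7][CH2-:3]`, one hydrogen sits on C4, and N7 between them carries a formal positive charge. In `CC(C)/[CH:6]=[CH:9]/[N+](=O)[O-]`, C6 bears an isopropyl group and one hydrogen, C9 bears a nitro group and one hydrogen, and a double bond joins the two carbons. The reaction as drawn is `[CH:4]#[N+:7][CH2-:3].CC(C)/[CH:6]=[CH:9]/[N+](=O)[O-]>>CC(C)[C@H:6]1[CH:4]=[N:7][CH2:3][C@@H:9]1[N+](=O)[O-]`. The step drawn here, read from left to right, is a 1,3-dipolar cycloaddition of a nitrile ylide to an alkene.

In the ylide, C4 is a terminal carbon triply bonded to N7, and N7 is singly bonded to C3, so the three atoms make an unbranched chain with C4 and C3 as its ends. In the alkene, the isopropyl and nitro groups are drawn trans across C6-C9. The nitro group is attached to C9 through its nitrogen, which carries a formal positive charge, and one of its two oxygens carries a formal negative charge. Two bonds form in this step. The new bond C4-C6 joins the hydrogen-bearing end of the chain to the isopropyl-bearing carbon, and the new bond C3-C9 joins the methylene end to the nitro-bearing carbon. C6-C9 drops to a single bond. The product has a new five-membered ring of C4, N7, C3, C9 and C6. In this ring, C4 keeps its hydrogen and has a double bond to N7, C3 is a neutral methylene carbon, and N7 bears no formal charge. C6 and C9 are stereocentres, drawn with defined configurations, and they keep the isopropyl and nitro groups.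

Barriers from the complex of the two partners, in electronic energy, in the gas phase, on geometries optimised at B3LYP-D3(BJ)/def2-SVP. A complex of the two molecules lies 6.1 kcal/mol below them at M06-2X/def2-TZVP, and the saddle point 0.5 kcal/mol below them: counted from the separated molecules the barrier would be negative, so the barriers here count from the complex. This step's barrier is 5.6 kcal/mol at M06-2X/def2-TZVP and 6.0 kcal/mol at ωB97M-V/def2-TZVP: it moves by +0.4 kcal/mol. Of its class 193 steps are computed alike: for them that move has a median of 0.0 kcal/mol, and eight of ten lie between -0.3 kcal/mol and +0.5 kcal/mol: this step lies inside that span. Between M06-2X/def2-TZVP and ωB97M-V/def2-TZVP the class's median move is small, 0.0 kcal/mol: on a next step of this class computed alike it is the allowance that counts: 0.5 kcal/mol around the barrier at M06-2X/def2-TZVP with the median added, as in eight of ten or more of these steps. For this step the sum is 5.6 kcal/mol and the barrier at ωB97M-V/def2-TZVP 6.0 kcal/mol: 0.4 kcal/mol apart, within the allowance; taken as it is, the barrier at M06-2X/def2-TZVP misses that at ωB97M-V/def2-TZVP by 0.4 kcal/mol; this step is one of the 193 steps counted.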